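`CN(C)C(=O)C(C)(C)[C@:4]1([Cl:3])[N:9]=[N:5]1`

Take the left-hand structure and read it with me, from the reacting atoms outward. The molecule holds a three-membered ring. That ring is built from C4, N9 and N5, and you see N9 and N5 joined by a double bond. C4 carries Cl3, and its remaining bond runs to a carbon that bears two methyl groups. That same carbon also carries the dimethylamide group, so one carbon lies between the amide and the ring. You find no hydrogen on C4, and none on either ring nitrogen.

Now the step itself: `CN(C)C(=O)C(C)(C)[C@:4]1([Cl:3])[N:9]=[N:5]1>>CN(C)C(=O)C(C)(C)[C:4][Cl:3].[N:9]#[N:5]`. The step drawn here, read from left to right, is a loss of dinitrogen from a diazirine to a carbene.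

Go through the drawing with me. Two bonds break, C4-N9 and C4-N5, and both of them tie C4 to the ring nitrogens. On the right-hand side N9 and N5 stand as a molecule of their own, with a triple bond between them. C4 keeps Cl3 and its carbon neighbour, and those are the two bonds it has left. Cl3 stays on C4 on both sides of the arrow, and the chain from C4 to the amide is drawn alike on both sides.

Now fix the terms for the walk along the path. What follows is electronic energy at B3LYP-D3(BJ)/def2-SVP in the gas phase wherever nothing else is named, with each barrier counted from the minimum at the reactant end of the path. The bond orders are of Wiberg's kind, in the IAO basis.

Keep your eye on C4-N9 and C4-N5, the two bonds from C4 into the ring. At 2% of the stretch of the path in which the bonds change the electronic energy at B3LYP-D3(BJ)/def2-SVP in the gas phase is 14.9 kcal/mol above the minimum at the reactant end of the path, with C4-N9 at 1.50 Å (bond order 0.94), C4-N5 at 1.64 Å (0.87).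

Where does the transition state lie? 30% of the stretch of the path in which the bonds change lies before the transition state.

And how high is it? The calculation finds a barrier in electronic energy above the minimum at the reactant end of the path at B3LYP-D3(BJ)/def2-SVP in the gas phase that comes to 35.1 kcal/mol. Beside it stands a barrier in electronic energy above the minimum at the reactant end of the path at ωB97M-V/def2-TZVP//B3LYP-D3(BJ)/def2-SVP in the gas phase that comes to 36.6 kcal/mol.

What has become of the two ring bonds at that point? At the transition state the two breaking bonds stand, on average, at 42% of their change in bond order; under 40% counts as early and over 60% as late, so it is central; the per cent of the stretch measures something else, the place on the way. Along the path the bonds change in one stage.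

Follow the path on towards the right-hand side of the arrow. Look once more at C4-N9 and C4-N5, the two bonds you have been watching. At 77% of the stretch of the path in which the bonds change the electronic energy at B3LYP-D3(BJ)/def2-SVP in the gas phase is 20.9 kcal/mol above the minimum at the reactant end of the path, with C4-N9 at 2.36 Å (bond order 0.11), C4-N5 at 2.64 Å (0.08).

At 77% of that stretch the path is not yet at its end: the energy there lies 11.5 kcal/mol above the minimum at the product end of the path. The step as drawn carries a reaction energy in electronic energy between the minima at the two ends of the path at B3LYP-D3(BJ)/def2-SVP in the gas phase that comes to 9.4 kcal/mol.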